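What can be read off the drawing before any number is asked for? The reactant `C[O:3][C:9](=O)[CH:5](N)[C:8]#N` has a methyl ester whose carbonyl carbon is C9 and whose methoxy oxygen is O3. Next to C9 stands C5, which carries one hydrogen, an amino group and a cyano group. The carbon of that cyano group is C8. The products are `N[CH:5]=[C:9]=O` and `C[O:3][C:8]#N`. To get from one side to the other, O3-C8 forms, C9-O3 breaks and C5-C8 breaks. C5-C9 rises to a double bond. The four reacting atoms O3, C9, C5 and C8 close a ring of four atoms at the transition state.

What would somebody make of this who had only the drawing? The forecaster reasoned that a fragmentation through four centres should carry a large barrier. It thought that the amino group on C5 and the cyano group could ease the climb somewhat. The forecaster pictured O3 as the atom that should attack, and it expected C8 to take up the oxygen before C9-O3 lengthens seriously. The forecaster inferred that the path would pass a region like a four-membered ring, so it expected two stages through a single transition state. It judged bond making and bond breaking to be balanced, and it expected the transition state near the middle of the path.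

Each of these points needs a number, and a number needs a convention. For the energies, what follows is electronic energy at B3LYP-D3(BJ)/def2-SVP in the gas phase wherever nothing else is named, with each barrier counted from the minimum at the reactant end of the path. For the bonds, the bond orders are of Wiberg's kind, in the IAO basis and the charges are IAO charges.

Where do the three bonds stand once the changes are in progress? The thing to look at is the methoxy oxygen, held between C9 and C8: at 24% of the stretch of the path in which the bonds change the electronic energy at B3LYP-D3(BJ)/def2-SVP in the gas phase is 61.8 kcal/mol above the minimum at the reactant end of the path, with O3-C8 at 1.84 Å (bond order 0.26), C5-C8 at 1.49 Å (0.96), C9-O3 at 1.69 Å (0.67).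

The next question is where the top of the path lies. In the calculation, the transition state comes at 50% of the stretch of the path in which the bonds change. On its position, the blind forecast that the transition state would be central holds: judged by how far the bond changes have come, the transition state is central.

How high is that top? The path's own summit amounts to a barrier of 79.9 kcal/mol in electronic energy above the minimum at the reactant end of the path at B3LYP-D3(BJ)/def2-SVP in the gas phase. A second functional on the same geometry yields a barrier of 82.5 kcal/mol in electronic energy above the minimum at the reactant end of the path at ωB97M-V/def2-TZVP//B3LYP-D3(BJ)/def2-SVP in the gas phase. The blind forecast of 57.0 kcal/mol for the barrier in electronic energy above the minimum at the reactant end of the path at B3LYP-D3(BJ)/def2-SVP in the gas phase came out 22.9 kcal/mol too low.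

What remains to be known is the sequence. Each bond can be asked where it passes its midpoint. For the bond of the ester, C9-O3 is half changed at 31% of the stretch of the path in which the bonds change. For the new bond to the cyano carbon, O3-C8 is half changed at 44% of that stretch. For the bond that ties the cyano group to C5, C5-C8 is half changed at 71% of that stretch. The computed ordering says that along the path C5-C8 lags behind O3-C8, and likewise along the path C5-C8 lags behind C9-O3. Between the two bonds at oxygen, the blind forecast that O3-C8 would change before C9-O3 along the path has the numbers leaning against it: they put C9-O3 ahead, though not by enough on every measure for a firm call. Regarding the number of stages, the forecast that the path would run in two stages does not hold: along the path the bonds change in one stage.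

What is left of the ring at the far end of the stretch? The fragments to look at there are the methoxy group with its cyano carbon on one side and C5 with C9 on the other: at 100% of the stretch of the path in which the bonds change the electronic energy at B3LYP-D3(BJ)/def2-SVP in the gas phase is 60.8 kcal/mol above the minimum at the reactant end of the path, with O3-C8 at 1.30 Å (bond order 1.13), C5-C8 at 2.35 Å (0.09), C9-O3 at 2.61 Å (0.01).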